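The first thought on seeing `O=[N+]([O-])c1cccc([C@H:2]([CH:7]=[CH2:3])[S:4][C:8]#[N:5])c1>>O=[N+]([O-])c1cccc(/[CH:2]=[CH:7]/[CH2:3][N:5]=[C:8]=[S:4])c1` would be of one cyclic shift, with no ions or radicals formed as separate species. As drawn, from left to right, this step is a [3,3]-sigmatropic rearrangement of an allylic cyanate or thiocyanate to an isocyanate or isothiocyanate.

Look at the left side of the drawing. S4 is bonded to C2, and C2 also carries the nitro-substituted phenyl ring and the carbon C7, which is double-bonded to the end carbon C3. S4 is also bonded to C8, and C8 is joined to N5 by a triple bond. Counted through those atoms, S4, C8, N5, C3, C7 and C2 make a ring of six once N5 reaches C3. On the right side N5-C3 is a new bond and S4-C2 is lost. In the same step C7-C3 drops to a single bond, C2-C7 rises to a double bond and C8-S4 rises to a double bond, while N5-C8 drops from a triple bond to a double bond.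

The forecaster reasoned that the substituents would matter mostly at C2. It reasoned that a benzylic C2 would let S4-C2 loosen with help from the ring. The forecaster expected conjugation between the new C2-C7 double bond and the ring in the product, and it judged that this would make the step exothermic. The nitro group was thought to disfavour positive charge at C2 slightly, but the forecaster judged that the benzylic effect would still dominate. The forecaster concluded that the barrier would stand below the value for a plain allyl case. For the lengths, the forecaster reasoned that large sulfur and a benzylic leaving carbon would let bond breaking run ahead of bond making. Small nitrogen should leave N5-C3 long and only partly made at the top of the climb. The forecaster concluded that the transition state would be central overall.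

The optimised saddle point has a single imaginary frequency of 212i cm-1, and the path has a single stage. Take the bond that opens. It starts with an S4-C2 distance of 1.90 Å at the reactant end of the path and reaches an S4-C2 distance of 2.65 Å at the transition state. The forecast of 2.55 Å for S4-C2 proved 0.10 Å too short, which counts as a hit. On the other side of the ring, the bond being made stands at an N5-C3 distance of 2.25 Å and ends with an N5-C3 distance of 1.43 Å at the product end of the path. The blind forecast of 2.15 Å for N5-C3 at the transition state proved 0.10 Å too short, which counts as a hit. Of the stretching of the two forming and breaking bonds in the imaginary mode, N5-C3 makes up 77%.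

Distances are one measure of the saddle point, and electron sharing is another. Bond orders are Wiberg bond orders in the IAO basis and charges are IAO charges, at B3LYP-D3(BJ)/def2-SVP. On that measure the two reacting bonds show a bond order of 0.24 for N5-C3 at the transition state and a bond order of 0.29 for S4-C2. Around the ring, the old thiocyanate unit shows a bond order of 1.49 for C8-S4 and a bond order of 2.44 for N5-C8. The allyl part carries a bond order of 1.42 for C2-C7 and a bond order of 1.51 for C7-C3. N5-C3 has covered 24% of the way to its product bond order, and S4-C2 has covered 67% of the way to its product bond order. The two forming and breaking bonds have made 46% of their change in bond order on average, and the pair shows a synchronicity of 0.53 at the transition state. The blind forecast that the transition state would be central holds: this is a central transition state.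

Now the energy. Unless something else is named, barriers are counted from the reactant at its lowest located minimum and given in electronic energy, in the gas phase, at ωB97M-V/def2-TZVP//B3LYP-D3(BJ)/def2-SVP. Across the whole step the calculation gives a reaction energy of -8.4 kcal/mol at ωB97M-V/def2-TZVP//B3LYP-D3(BJ)/def2-SVP in the gas phase, in electronic energy, between the reactant and the product, each at its lowest located minimum. The surroundings come next. Going from the gas phase to the SMD (solvation model based on density) continuum model of toluene at B3LYP-D3(BJ)/def2-SVP, in electronic energy, lowers the barrier, counted from the reactant at its lowest located minimum, by 1.8 kcal/mol. Going from the gas phase to the SMD (solvation model based on density) continuum model of acetonitrile at B3LYP-D3(BJ)/def2-SVP, in electronic energy, lowers the barrier, counted from the reactant at its lowest located minimum, by 2.8 kcal/mol. That leaves the height of the climb itself. Level after level on the same structures (the saddle point and the minima on both sides, from B3LYP-D3(BJ)/def2-SVP), the barrier in electronic energy above the reactant at its lowest located minimum in the gas phase reads 12.7 kcal/mol at B3LYP-D3(BJ)/def2-SVP, 21.6 kcal/mol at M06-2X/6-311+G(d,p), 20.8 kcal/mol at M06-2X/6-31G(d), 21.7 kcal/mol at ωB97X-D/def2-TZVP and 22.9 kcal/mol at ωB97M-V/def2-TZVP. The blind forecast of 25.0 kcal/mol for the barrier in electronic energy above the reactant at its lowest located minimum at ωB97M-V/def2-TZVP//B3LYP-D3(BJ)/def2-SVP in the gas phase proved 2.1 kcal/mol too high.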